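The question: follow the step `[CH2:1]=[N+:8]=[N-:7].CC(C)N(C)[C:3]#[N:6]>>CC(C)N(C)[C:3]1=[N:6][N:7]=[N:8][CH2:1]1` along its path, from the two reactants to the ring, and state how high its barrier is and where its transition state lies.

The answer starts at the reactant end of the path, with two separate molecules. In the diazo compound `[CH2:1]=[N+:8]=[N-:7]` three atoms form a chain: C1 carries two hydrogens and is double-bonded to N8, and N8, with the positive formal charge, is double-bonded to N7, which has the negative formal charge. In the nitrile `CC(C)N(C)[C:3]#[N:6]` a triple bond joins C3 to N6, and C3 also carries a nitrogen with a methyl group and an isopropyl group. C1 and C3 belong to different molecules, as do N7 and N6.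

As drawn, from left to right, this step is a 1,3-dipolar cycloaddition of a diazo compound to a nitrile.

The drawn product `CC(C)N(C)[C:3]1=[N:6][N:7]=[N:8][CH2:1]1` holds a ring of five atoms, C1, C3, N6, N7 and N8, and it carries no formal charges. Reading the two sides against each other, two bonds form, C1-C3 and N7-N6. C1-N8 drops to a single bond. C3-N6 is triple in the nitrile and double in the ring. N8-N7 is drawn double on both sides. The nitrogen with its methyl and isopropyl groups stays on C3 throughout, and C1 keeps its two hydrogens.

The path needs two conventions. The level is B3LYP-D3(BJ)/def2-SVP in the gas phase and the energies are given in electronic energy, unless something else is named; a barrier is counted from the complex of the two partners. Also, bond orders are Wiberg bond orders in the IAO basis.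

The atoms to look at along the path are C1 and C3 on one side, N7 and N6 on the other. At 2% of the stretch of the path in which the bonds change the electronic energy at B3LYP-D3(BJ)/def2-SVP in the gas phase is 17.9 kcal/mol above the complex of the two partners, with C1-C3 at 2.61 Å (bond order 0.07), N7-N6 at 2.60 Å (0.04).

Where does the transition state lie? The transition state lies at 38% of the stretch of the path in which the bonds change.

How high is it? In the calculation the climb comes out as a 26.5 kcal/mol barrier in electronic energy above the complex of the two partners at B3LYP-D3(BJ)/def2-SVP in the gas phase, with a 27.5 kcal/mol barrier in electronic energy above the complex of the two partners at ωB97M-V/def2-TZVP//B3LYP-D3(BJ)/def2-SVP in the gas phase beside it.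

How far have the two forming bonds changed at that saddle point? The two forming bonds have made 31% of their change in bond order at the transition state, on average: by that measure (under 40% early, over 60% late) it is early; where it lies on the way, in per cent of the stretch, is another measure. The path has a single stage.

Past the saddle point, the same four atoms, C1, C3, N7 and N6, are the ones to read again. At 73% of the stretch of the path in which the bonds change the electronic energy at B3LYP-D3(BJ)/def2-SVP in the gas phase is 7.8 kcal/mol above the complex of the two partners, with C1-C3 at 1.59 Å (bond order 0.90), N7-N6 at 1.93 Å (0.71).

At 73% of that stretch the path is not yet at its end: the energy there lies 22.5 kcal/mol above the minimum at the product end of the path. The calculation gives a -14.7 kcal/mol reaction energy in electronic energy between the minima at the two ends of the path at B3LYP-D3(BJ)/def2-SVP in the gas phase.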